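`C[C:6](C)([C:1]#[N:3])[Si:4](C)(C)C`

A: Two methyl groups, the cyano group and a trimethylsilyl group all sit on C6, while the cyano nitrogen N3 bears nothing but its bond to C1. The step as drawn is `C[C:6](C)([C:1]#[N:3])[Si:4](C)(C)C>>C[C:6](C)=[C:1]=[N:3][Si:4](C)(C)C`.
B: What does the right-hand side look like?
A: Silicon now sits on N3, C6 keeps its two methyl groups, and C6, C1 and N3 form a chain of two double bonds.
B: Which bonds change, then?
A: Si4-N3 forms and Si4-C6 breaks. C6-C1 rises to a double bond, and C1-N3 is drawn triple on the left and double on the right.
B: What do we call this step?
A: As drawn, from left to right, this step is a 1,3 shift of silicon from carbon to nitrogen in alpha-silyl nitriles.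
B: What would one expect from the structures alone?
A: The forecaster pictured silicon bridging C6 and N3 across the linear nitrile. It expected a barrier within thermal reach.
B: And the energy balance between the two ends?
A: The forecaster argued that the new silicon-nitrogen bond would be stronger than the silicon-carbon bond lost. It reasoned that giving up the nitrile triple bond would cost energy too. The product should still lie beneath the reactant.
B: How high is the climb, then?
A: Here the level is ωB97M-V/def2-TZVP//B3LYP-D3(BJ)/def2-SVP in the gas phase, energies are told in electronic energy and a barrier is measured from the reactant at its lowest located minimum, save where something else is named. The calculation gives a 51.4 kcal/mol barrier in electronic energy above the reactant at its lowest located minimum at ωB97M-V/def2-TZVP//B3LYP-D3(BJ)/def2-SVP in the gas phase. The blind forecast of 32.0 kcal/mol for the barrier in electronic energy above the reactant at its lowest located minimum at ωB97M-V/def2-TZVP//B3LYP-D3(BJ)/def2-SVP in the gas phase lies 19.4 kcal/mol under the calculated value.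
B: That is the bare electronic energy. What comes next?
A: Zero-point energy is the vibrational energy a molecule keeps even at absolute zero. That term leaves a 50.0 kcal/mol barrier in electronic energy with zero-point energy above the reactant at its lowest located minimum at ωB97M-V/def2-TZVP//B3LYP-D3(BJ)/def2-SVP in the gas phase.
B: And enthalpy?
A: Enthalpy yields a 49.9 kcal/mol barrier in enthalpy above the reactant at its lowest located minimum at ωB97M-V/def2-TZVP//B3LYP-D3(BJ)/def2-SVP in the gas phase.
B: Free energy?
A: The harmonic treatment offers a 49.7 kcal/mol barrier in free energy (harmonic, 1 atm) above the reactant at its lowest located minimum at ωB97M-V/def2-TZVP//B3LYP-D3(BJ)/def2-SVP in the gas phase. Its counterpart at the other standard state is a 49.7 kcal/mol barrier in free energy (harmonic, 1 M) above the reactant at its lowest located minimum at ωB97M-V/def2-TZVP//B3LYP-D3(BJ)/def2-SVP in the gas phase.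
B: What about the low modes?
A: The low-mode treatment puts forward a 50.0 kcal/mol barrier in free energy (low modes after Grimme, 1 atm) above the reactant at its lowest located minimum at ωB97M-V/def2-TZVP//B3LYP-D3(BJ)/def2-SVP in the gas phase. Its standard-state partner is a 50.0 kcal/mol barrier in free energy (low modes after Grimme, 1 M) above the reactant at its lowest located minimum at ωB97M-V/def2-TZVP//B3LYP-D3(BJ)/def2-SVP in the gas phase.
B: Now keep the structures and change the level. What comes out?
A: One set of structures, the saddle point and the minima on both sides as optimised at B3LYP-D3(BJ)/def2-SVP, gives a barrier in electronic energy above the reactant at its lowest located minimum in the gas phase of 51.6 kcal/mol at B3LYP-D3(BJ)/def2-SVP, 50.1 kcal/mol at B3LYP-D3(BJ)/def2-TZVP, 53.2 kcal/mol at M06-2X/6-311+G(d,p), 50.1 kcal/mol at M06-2X/def2-TZVP and 51.4 kcal/mol at ωB97M-V/def2-TZVP.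
B: And counted against the level of the geometry itself?
A: In electronic energy in the gas phase, the change from B3LYP-D3(BJ)/def2-SVP to B3LYP-D3(BJ)/def2-TZVP//B3LYP-D3(BJ)/def2-SVP lowers the barrier, counted from the reactant at its lowest located minimum, by 1.5 kcal/mol. In electronic energy in the gas phase, the change from B3LYP-D3(BJ)/def2-SVP to M06-2X/6-311+G(d,p)//B3LYP-D3(BJ)/def2-SVP raises the barrier, counted from the reactant at its lowest located minimum, by 1.6 kcal/mol. In electronic energy in the gas phase, the change from B3LYP-D3(BJ)/def2-SVP to M06-2X/def2-TZVP//B3LYP-D3(BJ)/def2-SVP lowers the barrier, counted from the reactant at its lowest located minimum, by 1.5 kcal/mol.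
B: Where does the step lead?
A: The step has a reaction energy that comes to 8.0 kcal/mol in electronic energy between the minima at the two ends of the path at ωB97M-V/def2-TZVP//B3LYP-D3(BJ)/def2-SVP in the gas phase. The path shows a reaction energy that comes to 5.3 kcal/mol in electronic energy between the minima at the two ends of the path at B3LYP-D3(BJ)/def2-SVP in the gas phase. The two species show a reaction energy that comes to 8.0 kcal/mol in electronic energy between the reactant and the product, each at its lowest located minimum at ωB97M-V/def2-TZVP//B3LYP-D3(BJ)/def2-SVP in the gas phase. The blind forecast of -6.0 kcal/mol for the reaction energy in electronic energy between the reactant and the product, each at its lowest located minimum at ωB97M-V/def2-TZVP//B3LYP-D3(BJ)/def2-SVP in the gas phase lies 14.0 kcal/mol under the calculated value.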